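Let us start with what we can read off the two structures as drawn. Each reactant, `O=[C:9]1[CH2:5][C@@H:1](C2CC2)[O:6]1` and `CCC[C@H:1]1[CH2:5][C:9](=O)[O:6]1`, is drawn with a four-membered ring. The ring atoms run C1, C5, C9, O6 and back to C1. C5 is a methylene, C9 also bears a doubly bonded oxygen outside the ring, and C1 bears a hydrogen and the one group that differs: cyclopropyl in one member, propyl in the other.

Now the reaction, here for the cyclopropyl member: `O=[C:9]1[CH2:5][C@@H:1](C2CC2)[O:6]1>>O=[C:9]=[O:6].C1CC1[CH:1]=[CH2:5]`. The propyl member does the same thing: `CCC[C@H:1]1[CH2:5][C:9](=O)[O:6]1>>CCC[CH:1]=[CH2:5].O=[C:9]=[O:6]`. Two bonds break, C1-O6 and C5-C9. C5-C1 rises to a double bond, and O6-C9 rises to a double bond in carbon dioxide. The varied group therefore stands directly on a reacting atom, on the carbon of one breaking bond and next to C5, which holds the other.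

That leaves us with two questions for the board. What does exchanging propyl for cyclopropyl do to the barrier? And where does the exchange show at the transition state: at the bond on C1, at the bond one atom along, or at both?

First, our convention for the energies: barriers are counted from the reactant at its lowest located minimum; unless something else is named they are given in electronic energy, in the gas phase, at ωB97M-V/def2-TZVP//B3LYP-D3(BJ)/def2-SVP. For this pair, going from the propyl member to the cyclopropyl member lowers the barrier in electronic energy above the reactant at its lowest located minimum at ωB97M-V/def2-TZVP//B3LYP-D3(BJ)/def2-SVP in the gas phase by 2.6 kcal/mol, from 40.5 kcal/mol to 37.9 kcal/mol.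

Now we set the two transition states side by side, and we need one further convention: the charges are IAO charges and the bond orders are of Wiberg's kind, in the IAO basis, at B3LYP-D3(BJ)/def2-SVP. We start at C1, the carbon that carries the group. How far has C1-O6 come in each member, and what charges sit on the four reacting atoms? The two members are about the same in the share of its change in bond order that C1-O6 has made, the charge on C5, the charge on C1, the charge on O6 and the charge on C9, all at the transition state.

Then we move one atom along the ring to C5-C9. How far has that bond come? The share of its change in bond order that C5-C9 has made at the transition state of the cyclopropyl member, 34%, is smaller than that at the transition state of the propyl member, 41%.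

Within each member, how do the two breaking bonds stand against each other? Taking cyclopropyl, at the transition state of the cyclopropyl member, C5-C9 is less advanced than C1-O6. Turning to propyl, at the transition state of the propyl member, C1-O6 is further along than C5-C9.

Where does the saddle point lie between reactant and products? The transition state is central in both members.

And where does each step end? The reaction energy in electronic energy between the separate, relaxed molecules of the two sides at ωB97M-V/def2-TZVP//B3LYP-D3(BJ)/def2-SVP in the gas phase for the propyl member, -6.2 kcal/mol, is higher than that for the cyclopropyl member, -7.4 kcal/mol.

We close with the method that produced the geometries, where the barrier in electronic energy above the reactant at its lowest located minimum at B3LYP-D3(BJ)/def2-SVP in the gas phase for the propyl member, 36.0 kcal/mol, is higher than that for the cyclopropyl member, 33.3 kcal/mol.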